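Student: How high is the barrier when these two molecules close a ring, and what does the transition state look like?

Tutor: Let me begin with someone who saw only the drawn structures and had to answer your question without a computer. On a first look, the forecaster thought of a cycloaddition in which a chain of three carbons and one oxygen acts as the four-atom component. The forecaster pictured the vinyl ether as the two-atom component.

Before going on, the names: partner A is `[CH2:9]=[C:3](Br)[CH:1]=[O:5]`, which bears C1, C3, O5 and C9, and partner B is `[CH2:8]=[CH:7]OCC`, which bears C7 and C8. The whole change is `Br[C:3](=[CH2:9])[CH:1]=[O:5].CCO[CH:7]=[CH2:8]>>CCO[C@@H:7]1[O:5][CH:1]=[C:3](Br)[CH2:9][CH2:8]1`. As drawn, C9-C8 forms and O5-C7 forms, and a six-membered ring with one oxygen atom results. C9-C3, C1-O5 and C7-C8 each drop to a single bond, and C3-C1 rises to a double bond. C7 bears the ethoxy group, C8 is the unsubstituted end of its double bond, and the bromine stands on C3.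

Now the reasoning toward the guesses. The forecaster reasoned that the ethoxy group should make C8 the nucleophilic end of its molecule. It reasoned that the aldehyde and the bromine should make C9 the electrophilic end of the other. The forecaster concluded that the attack of C8 on C9 should be the main event, and that this bond should be the more advanced of the two at the saddle point. For the oxygen, the forecaster pictured a closure onto a carbon whose positive charge would be steadied by the ethoxy oxygen, so that this contact would stay long. For the energy, the forecaster argued that partners matched in this way should react with little activation, and that the bromine should help by bringing down the empty orbital of its molecule. It reasoned that counting from the weakly bound complex would add something to the climb. With one bond thought distant and the other only partial, the forecaster expected an early transition state.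

Now to what was found, geometry first. At the saddle point the reacting atoms form a ring of six atoms, in the endo arrangement. The optimised structure has C9-C8 at 1.94 Å at the transition state. On that carbon-carbon distance, the forecast of 2.12 Å for C9-C8 was 0.18 Å too long. The other contact of the ring appears with O5-C7 at 2.62 Å. The forecast of 2.65 Å for O5-C7 was 0.03 Å too long, which counts as a hit. For scale, the finished ring shows C9-C8 at 1.53 Å at the product end of the path and O5-C7 at 1.44 Å.

How far have the bonds come in electronic terms? A convention is needed here: by bond order is meant the Wiberg bond order in the IAO basis, by charge the IAO charge, at B3LYP-D3(BJ)/def2-SVP. With that settled, C9-C8 has covered 52% of the way to its product bond order at the transition state, while O5-C7 has covered 13% of the way to its product bond order. Over the pair, the two forming bonds have made 32% of their change in bond order on average. As to where the saddle point lies on the path, the blind forecast that the transition state would be early holds: this is an early transition state.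

Your question about the height comes at the end. For the energies, the level is ωB97M-V/def2-TZVP//B3LYP-D3(BJ)/def2-SVP in the gas phase and the energies are given in electronic energy, unless something else is named; a barrier is counted from the complex of the two partners. The reaction as a whole has a reaction energy in electronic energy between the minima at the two ends of the path at ωB97M-V/def2-TZVP//B3LYP-D3(BJ)/def2-SVP in the gas phase that comes to -31.4 kcal/mol. Several functionals were tried on the same geometries: keeping the structures of the saddle point and of the minima on both sides as B3LYP-D3(BJ)/def2-SVP gave them, the barrier in electronic energy above the complex of the two partners in the gas phase is 12.2 kcal/mol at B3LYP-D3(BJ)/def2-SVP, 16.3 kcal/mol at M06-2X/def2-TZVP, 9.4 kcal/mol at PBE0-D3(BJ)/def2-SVP, 16.4 kcal/mol at ωB97X-D/def2-TZVP and 17.4 kcal/mol at ωB97M-V/def2-TZVP. And the verdict on the height: the blind forecast of 16.0 kcal/mol for the barrier in electronic energy above the complex of the two partners at ωB97M-V/def2-TZVP//B3LYP-D3(BJ)/def2-SVP in the gas phase was 1.4 kcal/mol too low, which counts as a hit.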